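Which bonds have to be made and broken to turn the open chain on the left of `N[C:9](N)=[CH:6][NH:7][CH:1]=[O:3]>>N[C:9]1(N)[O:3][CH:1]2[CH:6]1[NH:7]2` into the product on its right?

This step is classed by the bonds that change in it: a carbon-carbon bond forms, a carbon-oxygen bond forms, a carbon-carbon double bond becomes a single bond and a carbon-oxygen double bond becomes a single bond; the other members are steps that start from one molecule, taken from a public data set and computed anew, that share this pattern. Of a structure only the changing bonds, and which of them have an atom in common, decide on membership; 9 non-hydrogen atoms is the largest member's size.

C1-C6 forms, and C9-O3 forms. C9-C6 drops to a single bond, and C1-O3 drops to a single bond. Both new bonds join atoms that stand apart in the chain: N7 lies between C1 and C6, while C6, N7 and C1 lie between C9 and O3.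

Now look at what sits on those atoms in the reactant, one open-chain molecule with no ring. C9 carries two amino groups and is doubly bonded to C6. C6 carries one hydrogen and is joined to N7. N7 carries one hydrogen and is joined to C1. C1 carries one hydrogen and is doubly bonded to O3, a formyl group on N7.

The product has two rings that share the C1-C6 bond: a four-membered ring of C1, C6, C9 and O3, and a three-membered ring of C1, C6 and N7. C9 now bears its two amino groups, O3 and C6. O3 is an ether oxygen between C9 and C1. C1 and C6, each with one hydrogen, are the carbons common to both rings.

The two barriers are taken from the minimum at the reactant end of the path; one level serves throughout, B3LYP-D3(BJ)/def2-SVP in the gas phase, for geometries and harmonic frequencies too; in this class one molecule passes through the saddle point. Vibrations keep half a quantum each even at absolute zero: the zero-point energy; its change on the way to the saddle point goes into the barrier. A correction of -1.0 kcal/mol leads from this step's barrier of 59.2 kcal/mol in electronic energy to 58.2 kcal/mol with zero-point energy. Over 107 counted steps of the class: a median correction of -1.6 kcal/mol, -2.5 kcal/mol to -1.0 kcal/mol for four in five; this step's correction lies at the upper end of that range. To estimate a further step of this class, take 1.6 kcal/mol off its electronic barrier and expect to be within 0.9 kcal/mol, as for at least four in five counted steps. For this step the median correction gives 57.6 kcal/mol, the computed barrier 58.2 kcal/mol: a gap of 0.6 kcal/mol, inside the margin.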